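On seeing `Cc1cc2c(nc1[C@@H](c1cccnc1)[OH:5])CCCCC2.CN(C)c1cc[n+:6]([C:1](C)=O)cc1.CC(C)C(=O)[O-:9]>>Cc1cc2c(nc1[C@@H](c1cccnc1)[O:5][C:1](C)=O)CCCCC2.CC(C)C(=O)[OH:9].CN(C)c1cc[n:6]cc1` the forecaster judged that the acetyl dimethylaminopyridinium should be a strong electrophile. It reasoned that the dimethylamino group would temper that electrophile by donating into the ring.

The change drawn is an acyl transfer from an acyl pyridinium ion to an alcohol, with a carboxylate taking the proton.

In the drawn reactants, O5 of the substrate carries H5, C1 is bonded to N6 of the pyridinium ring, and O9 belongs to the isobutyrate, which bears a negative charge. On the product side O5-C1 and H5-O9 are the new bonds, and C1-N6 and O5-H5 are lost. The forecaster was shown the drawings, the changing bonds, the method and the questions, but no number. Two questions can be put to these structures: how high the barrier stands, and where H5 lies between O5 and O9 at the saddle point.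

On the barrier, the forecaster pictured the reactants as a tight ion pair in the gas phase. It argued that the cost should come from disturbing the geometry of that pair and from partly neutralising charges that would be strongly stabilised there. The forecaster reasoned that charge annihilation should make the step strongly downhill, and that this should limit the barrier.

On the proton, the forecaster reasoned that an alkoxide would be far more basic than a carboxylate in the gas phase. It expected the proton to leave O5 only as O5 gained bonding to C1. The forecaster reasoned that O5 would become strongly acidic like an oxonium centre once partly bonded to the cationic acyl carbon. The transition state should therefore show H5 shared between the two oxygens and nearer to O9, with H5-O9 somewhat shorter than O5-H5.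

Behind both geometries and energies stands the neural network potential OrbMol v2. The potential imitates ωB97M-V with def2-TZVPD. A small network taught on like steps at the potential's target DFT level adjusted the electronic energies and left the geometries unchanged. Barriers count from the reactant-side minimum, as gas-phase electronic energy; at the reactant end the molecules form one complex.

For the height of this step the calculation finds an activation barrier of 8.5 kcal/mol. The blind guess of 10.0 kcal/mol for the barrier was 1.5 kcal/mol too high. The step as drawn carries an energy change of -15.5 kcal/mol, from the first minimum to the last, with the products still together as one complex. One arrangement and conformer of the partners was followed, and a lower one is not ruled out.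

Now the geometry of the saddle point. Wiberg bond orders come from GFN2-xTB. Around C1 the optimised structure shows O5-C1 of length 1.95 Å at the transition state and C1-N6 measuring 1.52 Å at the transition state. For comparison there are O5-C1 measuring 1.36 Å in the path's last minimum and C1-N6 measuring 1.47 Å at the path's reactant end. The bonds at C1 carry a bond order of 0.32 for O5-C1 in the transition structure and a bond order of 0.84 for C1-N6, and those at H5 carry a bond order of 0.36 for O5-H5 and a bond order of 0.46 for H5-O9.

That leaves the proton itself. On the oxygen of the substrate, the computed structures give an O5-H5 separation of 1.00 Å in the path's first minimum. Beside it stands O5-H5 measuring 1.23 Å in the transition structure. The guess of 1.28 Å for O5-H5 lay 0.05 Å too long. For the bond from H5 to O9 there is H5-O9 measuring 0.98 Å in the path's last minimum. Next comes H5-O9 measuring 1.18 Å at the transition state. The guess of 1.15 Å for H5-O9 lay 0.03 Å too short. The electronic energies hold no zero-point energy, and a hydrogen moves in this step. The path ends with the pyridine off the carbon, and a shallow adduct in between cannot be ruled out at the reference level.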